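The forecaster had the drawn structures, the list of bonds that change, the level and the medium in front of it; it had no number of the calculation. The reactant is `COC([CH2:9][C:2](=O)[CH:8]=[N+:3]=[N-:4])OC`. C2 carries the carbonyl oxygen and is joined to the methylene carbon C9 and to C8, and C8 carries the diazo nitrogens N3 and N4. C9 also bears the acetal carbon with its two methoxy groups. The products are `COC([CH2:9][CH:8]=[C:2]=O)OC` and `[N:3]#[N:4]`. So C9-C8 forms, C9-C2 breaks and C8-N3 breaks. What the drawings leave open is how high the climb is, how long the changing bonds are at the saddle point, and where on the path that saddle point sits.

The forecaster pictured a single movement in which nitrogen leaves C8 while C9 migrates across from C2. The forecaster thought the two acetal oxygens too remote to take part. It reasoned that the migrating methylene should behave like a plain alkyl group. The forecaster argued that the ketone carbonyl should help the nitrogen depart. It expected a barrier close to that of a plain alkyl-substituted diazoketone. At the saddle point, it expected C8-N3 to be stretched well beyond its bonded length. It expected C9-C2 to be only slightly lengthened. The forecaster concluded that one change far advanced and another just beginning would make a central transition state.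

Each of these claims needs its own number. What has to be known at the start is whether the calculation has a true saddle point at all. The optimised structure has a single imaginary frequency of 257i cm-1.

Next comes the height. Any height needs its terms stated, and here the level is ωB97M-V/def2-TZVP//B3LYP-D3(BJ)/def2-SVP in the gas phase and the energies are given in electronic energy, unless something else is named; a barrier is counted from the minimum at the reactant end of the path. Does a continuum medium move the height? Going from the gas phase to a conductor-like polarizable continuum model of acetonitrile at B3LYP-D3(BJ)/def2-SVP, in electronic energy, moves the barrier, counted from the reactant at its lowest located minimum, by 0.8 kcal/mol, which counts as about the same. And does the choice of method move it? On the geometries optimised at B3LYP-D3(BJ)/def2-SVP, the saddle point's and those of the minima on both sides, the barrier in electronic energy above the minimum at the reactant end of the path in the gas phase comes to 43.1 kcal/mol at B3LYP-D3(BJ)/def2-SVP, 37.7 kcal/mol at B3LYP-D3(BJ)/def2-TZVP, 37.0 kcal/mol at M06-2X/def2-TZVP, 37.4 kcal/mol at ωB97X-D/6-311+G(d,p) and 32.9 kcal/mol at ωB97M-V/def2-TZVP. The blind forecast of 29.0 kcal/mol for the barrier in electronic energy above the minimum at the reactant end of the path at ωB97M-V/def2-TZVP//B3LYP-D3(BJ)/def2-SVP in the gas phase came out 3.9 kcal/mol too low. The step as a whole comes to a -33.9 kcal/mol reaction energy in electronic energy between the minima at the two ends of the path at ωB97M-V/def2-TZVP//B3LYP-D3(BJ)/def2-SVP in the gas phase.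

What has happened to the bond that the migrating carbon must leave? The optimised structures have C9-C2 measuring 1.52 Å at the reactant end of the path, then C9-C2 measuring 1.59 Å at the transition state. The forecast of 1.62 Å for C9-C2 came out 0.03 Å too long, which counts as a hit. And the bond to the departing nitrogen? Here the path goes from C8-N3 measuring 1.31 Å at the reactant end of the path to C8-N3 measuring 2.21 Å at the transition state. The forecast of 2.05 Å for C8-N3 came out 0.16 Å too short. The bond that has to form still needs its lengths: the path has C9-C8 measuring 2.21 Å, then C9-C8 measuring 1.51 Å at the product end of the path.

Which bonds carry the motion across the saddle point? Of the stretching of the three forming and breaking bonds in the imaginary mode, C8-N3 makes up 73%, and of the stretching of the three forming and breaking bonds in the imaginary mode, C9-C8 makes up 24%. Of the stretching of the three forming and breaking bonds in the imaginary mode, C9-C2 makes up 3%. Does the path break into separate parts? Along the path the bonds change in one stage.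

For the look of the saddle point a second measure is needed, and here bond orders are Wiberg bond orders in the IAO basis and charges are IAO charges, at B3LYP-D3(BJ)/def2-SVP. What does N3 carry on its way out? The calculation has 0.26 e on N3 at the reactant end of the path, then 0.05 e on N3 at the transition state. The saddle point itself has a C8-N3 bond order of 0.20, a C9-C2 bond order of 0.81 and a C9-C8 bond order of 0.18. How far has each bond come? C8-N3 has made 85% of its change in bond order, and C9-C2 has made 17% of its change in bond order. C9-C8 has made 17% of its change in bond order, and the three forming and breaking bonds have made 40% of their change in bond order on average. The blind forecast that the transition state would be central does not hold: this is an early transition state.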